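We start from the reaction as drawn: `[H]/N=[C:8]1\CN(N)[CH:3]1/[CH:2]=[N:4]/[H]>>[H]/N=[C:8]1\CN(N)[CH:3]=[CH:2][NH:4]1`. Which carbon of the four-membered ring, if any, is most negative at the transition state of the three places? On the left we have an azetidine with an amino group on its ring nitrogen, an exocyclic imine on one ring carbon and an aldimine side chain on the neighbouring ring carbon. On the right stands a six-membered ring. N4-C8 forms and C8-C3 breaks.

The IAO charges on the labelled atoms, at B3LYP-D3(BJ)/def2-SVP, in e, each at the reactant end of the path, at the transition state and at the product end: C8 0.18, 0.24, 0.26; C3 -0.04, -0.21, -0.10; C2 0.06, 0.09, -0.13; N4 -0.40, -0.30, -0.29.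

C3 is the ring carbon that bears the aldimine side chain, with the ring nitrogen on one side and the imine carbon of the ring on the other, and of the three places it is at the transition state that C3 is most negative: by 0.17 e against the reactant end of the path, by 0.11 e against the product end. N4 is the nitrogen at the end of that side chain, with one hydrogen on it, and the largest shift toward positive charge among the labelled atoms on the way to the transition state is N4's: 0.10 e.

Again reactant end, transition state, product end of the path: the Wiberg orders (IAO basis, at B3LYP-D3(BJ)/def2-SVP) of the bonds that change: N4-C8 0.02, 0.50, 1.16; C8-C3 0.94, 0.47, 0.01; C3-C2 0.99, 1.14, 1.73; N4-C2 1.99, 1.75, 1.08.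

N4-C8 makes up 59% of the stretching of the two forming and breaking bonds in the transition state's imaginary mode (761i cm-1): the largest share.

Reactant end of the path, transition state, product end: in that order, the sum of the Wiberg orders of the changing bonds that end at one atom: C3 (C8-C3 and C3-C2): 1.93, 1.61, 1.74, the transition state's the lowest of the three; N4 (N4-C8 and N4-C2): 2.01, 2.25, 2.24, the transition state's neither the lowest nor the highest of the three by as much as 0.10.

Lowest at the transition state, by 0.10 or more against both ends, in 95, neither lowest nor highest by that much in 5, highest in 0: that is how the sum of the orders of an atom's changing bonds stands in every 100 labelled atoms, in the steps computed for this set as this one was, that have two or more such bonds and are more negative at the transition state than at either end of the path; C3 is among the 95 with the lowest sum at the transition state.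

For this migration of C8 along the side chain, through a ring of four reacting atoms, the calculation gives a barrier in electronic energy above the minimum at the reactant end of the path at ωB97M-V/def2-TZVP//B3LYP-D3(BJ)/def2-SVP in the gas phase that comes to 66.4 kcal/mol.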